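In `C1CC(CC[N:7]1Cc1cc2c(nc(-c3occc3)nc2s1)N)O.[CH3:4][Br:1]>>Nc1nc(-c2ccco2)nc2sc(C[N@+:7]3([CH3:4])CC[C@@H](O)CC3)cc12.[Br-:1]`, N7 is a ring nitrogen bonded to three carbons: two ring methylene carbons and the carbon of a methylene linker. That linker stands on a thiophene ring fused to a pyrimidine ring, and the pyrimidine ring bears an amino group and a furan ring. The saturated ring of the substrate has six atoms and carries a hydroxyl group on the carbon opposite the nitrogen. C4 is a methyl carbon bonded to Br1 and to three hydrogens. In the product N7 bears four carbons and a formal positive charge, and Br1 is a bromide anion. The bond N7-C4 forms and C4-Br1 breaks. What happens here is a substitution of halide by a tertiary amine. How high is the barrier of this step, in which kind of energy, and from which zero? Behind energies and coordinates stands OrbMol v2 (a neural network potential). Throughout, counting starts at the separated molecules, in gas-phase electronic energy, save where noted. This step has a barrier that comes to 18.5 kcal/mol above the separate molecules, in electronic energy. The next kind of energy on hand is free energy. The treatment of low modes after Grimme places the entropy of each vibration between that of a harmonic oscillator and that of a free rotor, closer to the rotor the softer the vibration, while zero-point energy and enthalpy stay harmonic. With this treatment, free energy (298 K and 1 atm, Grimme's treatment of low modes) instead of electronic energy raises the barrier measured from the separate molecules by 14.3 kcal/mol. The step then has a barrier that comes to 32.8 kcal/mol above the separated molecules, in free energy. From where is the barrier counted? Two partners offer two zeros: the separated molecules, and the two molecules as a bound pair. The electronic barrier is 6.4 kcal/mol higher from the two partners' complex than from the isolated molecules. The step then shows a barrier that comes to 24.9 kcal/mol above the complex of both partners, in electronic energy. Beside it stands a barrier that comes to 27.6 kcal/mol above the complex of both partners, in free energy. The path was traced from one initial conformer. The potential was trained to match ωB97M-V with def2-TZVPD.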